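In the reactant `[H]/N=[C:1](C)/[C:9](C)=[C:7](/O)[O:3]C`, C1 is the imine carbon: it carries a methyl group, is doubly bonded to a nitrogen that bears one hydrogen, and is singly bonded to C9. C9 holds a methyl group of its own and is doubly bonded to C7. C7 in turn carries a hydroxyl group and the methoxy oxygen O3. The products are `[H]/N=[C:1](\C)[O:3]C` and `C[C:9]#[C:7]O`. Reading one side against the other gives the bonds that must change. C1-O3 forms, so the methoxy group ends up on the imine carbon. C9-C1 breaks and C7-O3 breaks, which frees the two-carbon unit. C7-C9, drawn double in the reactant, is drawn triple in the hydroxy alkyne. At the saddle point the reacting atoms C1, O3, C7 and C9 form a ring of four atoms.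

The saddle point and the minima on both sides of it were optimised at B3LYP-D3(BJ)/def2-SVP in the gas phase; the two further levels considered are single points on those geometries. Two questions are open. What does the choice of level do to the barrier of this methoxy transfer with loss of the alkyne? And how high is the barrier at each level?

On conventions, energies are given in electronic energy at B3LYP-D3(BJ)/def2-SVP in the gas phase, unless something else is named, and a barrier is counted from the minimum at the reactant end of the path. The shifts are taken before the barriers. For the M06-2X single points, going from B3LYP-D3(BJ)/def2-SVP to M06-2X/def2-TZVP//B3LYP-D3(BJ)/def2-SVP, in electronic energy in the gas phase, raises the barrier, counted from the minimum at the reactant end of the path, by 3.3 kcal/mol. For the other set of single points, going from B3LYP-D3(BJ)/def2-SVP to ωB97M-V/def2-TZVP//B3LYP-D3(BJ)/def2-SVP, in electronic energy in the gas phase, raises the barrier, counted from the minimum at the reactant end of the path, by 1.1 kcal/mol.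

Next come the barriers themselves, in the same order of levels. For this four-membered saddle point, the barrier in electronic energy above the minimum at the reactant end of the path in the gas phase, always with the saddle point and the minima on both sides as optimised at B3LYP-D3(BJ)/def2-SVP, comes to 94.8 kcal/mol at B3LYP-D3(BJ)/def2-SVP, 98.1 kcal/mol at M06-2X/def2-TZVP and 95.9 kcal/mol at ωB97M-V/def2-TZVP.

The reaction energies are a separate matter, since they compare the reactant minimum with the minimum that holds the two fragments. At the geometry's own level the calculation gives a reaction energy of 31.2 kcal/mol in electronic energy between the minima at the two ends of the path at B3LYP-D3(BJ)/def2-SVP in the gas phase. The first set of single points yields a reaction energy of 28.6 kcal/mol in electronic energy between the minima at the two ends of the path at M06-2X/def2-TZVP//B3LYP-D3(BJ)/def2-SVP in the gas phase. The second set of single points yields a reaction energy of 30.7 kcal/mol in electronic energy between the minima at the two ends of the path at ωB97M-V/def2-TZVP//B3LYP-D3(BJ)/def2-SVP in the gas phase.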